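The bonds that change in `N#CC[C:1]1=[CH:9][CH2:5][C:3]1=O>>N#CC[C:1]([CH:9]=[CH2:5])=[C:3]=O`: C3-C5 breaks, C3-C1 rises to a double bond, C9-C5 rises to a double bond, and C1-C9 drops to a single bond. No pair of atoms that was unconnected in the drawing becomes connected. The one link lost is C3-C5, and the other three entries are changes of bond order along the chain C3, C1, C9, C5.

As drawn, from left to right, this step is an electrocyclic ring opening of a cyclobutenone to a vinylketene.

Reading the reactant `N#CC[C:1]1=[CH:9][CH2:5][C:3]1=O` atom by atom, it holds a four-membered ring with a ketone oxygen on it. C3 is the carbonyl carbon, bonded to C1 and C5 inside the ring. C1 and C9 carry the ring's double bond. C5 is a methylene carbon, bonded to C9 and C3. C1 also bears a side chain: a methylene group with the cyano group on it. Neither the side chain nor the oxygen changes its connections in the drawing.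

Now the product `[CH2:5]=[CH:9][C:1](=[C:3]=O)CC#N`, where the ring is gone. C3 sits in a ketene unit, doubly bonded to C1 and to its oxygen. C9 and C5 make up a vinyl group on C1, with C5 as the methylene end. C9 keeps its one hydrogen and C5 keeps its two, so no hydrogen moves. Neither side has a formal charge. Along the chain, the reactant reads single, double, single, and the product reads double, single, double. Note to self: track atoms by label, because the two structures are written in a different atom order.

Open questions. How high does the energy go as C3 and C5 separate? How do the two ends of the path compare? How many stages does the path have? How far has C3-C5 gone, and where does the transition state lie? How high is the barrier?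

Conventions for these notes: barriers are counted from the minimum at the reactant end of the path; unless something else is named they are given in electronic energy, in the gas phase, at B3LYP-D3(BJ)/def2-SVP. Charges are IAO charges and bond orders are Wiberg bond orders in the IAO basis.

The pair to watch along the path is C3 and C5. For this pair, at 4% of the stretch of the path in which the bonds change the electronic energy at B3LYP-D3(BJ)/def2-SVP in the gas phase is 7.5 kcal/mol above the minimum at the reactant end of the path, with C3-C5 at 1.68 Å (bond order 0.87).

Next, look at the same pair again: at 50% of that stretch the energy is 27.2 kcal/mol, with C3-C5 at 2.07 Å (bond order 0.51).

At 50% of that stretch the path is not yet at its end: the energy there lies 25.9 kcal/mol above the minimum at the product end of the path. The step has a reaction energy in electronic energy between the minima at the two ends of the path at B3LYP-D3(BJ)/def2-SVP in the gas phase that comes to 1.3 kcal/mol.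

How many stages are there? The path has a single stage.

And the one bond that breaks, how does it progress? C3-C5 is half changed at 51% of the stretch of the path in which the bonds change.

Where does the transition state lie? The transition state comes at 56% of that stretch, and judged by how far the bond changes have come, the transition state is central.

For its height, the calculation gives a 27.7 kcal/mol barrier in electronic energy above the minimum at the reactant end of the path at B3LYP-D3(BJ)/def2-SVP in the gas phase, next to a 30.8 kcal/mol barrier in electronic energy above the minimum at the reactant end of the path at ωB97M-V/def2-TZVP//B3LYP-D3(BJ)/def2-SVP in the gas phase.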